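`N#Cc1cccc([C:3](=[O:8])[CH2:6][SiH3:9])c1`

The bonds to be broken and made are Si9-C6 and Si9-O8, and the reaction as drawn places them: `N#Cc1cccc([C:3](=[O:8])[CH2:6][SiH3:9])c1>>N#Cc1cccc([C:3]([O:8][SiH3:9])=[CH2:6])c1`. On the left, the silicon atom Si9 is bonded to the methylene carbon C6, and C6 is bonded to the carbonyl carbon C3, which carries O8 through a double bond. On the right, Si9 is bonded to O8, and C6 has become a terminal methylene end on C3. Si9-C6 breaks and Si9-O8 forms in the same step, while C6-C3 rises to a double bond and C3-O8 drops to a single bond. The benzene ring and its cyano group keep every drawn bond. As drawn, from left to right, this step is a 1,3-shift of a silyl group from carbon to oxygen.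

Several questions are open. How high does the saddle point between these two structures stand? From which starting point is that height counted? How far does the number move when the method for the energy or the surrounding medium changes? For the count that follows, unless something else is named, an energy here is an electronic energy at ωB97M-V/def2-TZVP on geometries from B3LYP-D3(BJ)/def2-SVP in the gas phase and a barrier is counted from the reactant at its lowest located minimum. Counted that way, the calculation arrives at a barrier of 27.6 kcal/mol in electronic energy above the reactant at its lowest located minimum at ωB97M-V/def2-TZVP//B3LYP-D3(BJ)/def2-SVP in the gas phase. The path also has a reactant end of its own, a minimum that serves as a second starting point for the count. From that point the saddle point presents a barrier of 27.1 kcal/mol in electronic energy above the minimum at the reactant end of the path at ωB97M-V/def2-TZVP//B3LYP-D3(BJ)/def2-SVP in the gas phase.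

The geometries now stay fixed, and only the method for the energy changes. On the geometries optimised at B3LYP-D3(BJ)/def2-SVP, the saddle point's and those of the minima on both sides, the barrier in electronic energy above the reactant at its lowest located minimum in the gas phase comes to 31.2 kcal/mol at B3LYP-D3(BJ)/def2-SVP, 30.5 kcal/mol at B3LYP-D3(BJ)/6-31G(d), 31.8 kcal/mol at M06-2X/6-311+G(d,p), 30.0 kcal/mol at PBE0-D3(BJ)/def2-SVP and 27.6 kcal/mol at ωB97M-V/def2-TZVP. How far does each value stand from the one obtained with the method that supplied the geometries? Going from B3LYP-D3(BJ)/def2-SVP to B3LYP-D3(BJ)/6-31G(d)//B3LYP-D3(BJ)/def2-SVP, in electronic energy in the gas phase, moves the barrier, counted from the reactant at its lowest located minimum, by 0.7 kcal/mol: the two values count as about the same. In the same comparison, going from B3LYP-D3(BJ)/def2-SVP to M06-2X/6-311+G(d,p)//B3LYP-D3(BJ)/def2-SVP, in electronic energy in the gas phase, moves the barrier, counted from the reactant at its lowest located minimum, by 0.6 kcal/mol: the two values count as about the same. The remaining comparison concerns a different functional: going from B3LYP-D3(BJ)/def2-SVP to PBE0-D3(BJ)/def2-SVP//B3LYP-D3(BJ)/def2-SVP, in electronic energy in the gas phase, lowers the barrier, counted from the reactant at its lowest located minimum, by 1.2 kcal/mol.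

What happens when a continuum surrounds the molecule? Two models of one solvent come first. Going from the gas phase to a conductor-like polarizable continuum model of acetonitrile at B3LYP-D3(BJ)/def2-SVP, in electronic energy, moves the barrier, counted from the reactant at its lowest located minimum, by 0.7 kcal/mol: the two values count as about the same, and going from the gas phase to the SMD (solvation model based on density) continuum model of acetonitrile at B3LYP-D3(BJ)/def2-SVP, in electronic energy, moves the barrier, counted from the reactant at its lowest located minimum, by 0.5 kcal/mol: the two values count as about the same. The other solvent comes next, again with two models. Going from the gas phase to a conductor-like polarizable continuum model of toluene at B3LYP-D3(BJ)/def2-SVP, in electronic energy, moves the barrier, counted from the reactant at its lowest located minimum, by 0.4 kcal/mol: the two values count as about the same, and going from the gas phase to the SMD (solvation model based on density) continuum model of toluene at B3LYP-D3(BJ)/def2-SVP, in electronic energy, moves the barrier, counted from the reactant at its lowest located minimum, by 0.5 kcal/mol: the two values count as about the same.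

Where does the step lead once the silyl group stands on O8? The step shows a reaction energy that comes to -5.3 kcal/mol in electronic energy between the minima at the two ends of the path at B3LYP-D3(BJ)/def2-SVP in the gas phase. The step also shows a reaction energy that comes to -7.8 kcal/mol in electronic energy between the minima at the two ends of the path at ωB97M-V/def2-TZVP//B3LYP-D3(BJ)/def2-SVP in the gas phase.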